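How high is the barrier of the step `COC(=O)[C:7]1=[CH:6]C[CH:8]=[CH:2]1.FC[CH:4]=[O:9]>>COC(=O)[C:7]1=[CH:2][C@H:8]2C[C@@H:6]1[O:9][C@H:4]2CF` at each of four levels of theory on a single set of geometries, and how far does each level stand from the level at which those geometries were found?

Two bonds have to form: C8-C4 and C6-O9. C4-O9 drops to a single bond, C8-C2 and C7-C6 drop to single bonds, and C2-C7 rises to a double bond. In `COC(=O)[C:7]1=[CH:6]C[CH:8]=[CH:2]1` the five-membered ring carries the ester group on C7. Its two double bonds are C7-C6 and C8-C2, C2 and C7 are joined by a single bond, and a methylene group links the two ends, C6 and C8. In `[O:9]=[CH:4]CF` the carbon C4 bears a fluoromethyl group and is doubly bonded to O9. In `COC(=O)[C:7]1=[CH:2][C@H:8]2C[C@@H:6]1[O:9][C@H:4]2CF` the ester group still stands on C7, C4 is bonded to both O9 and C8, and the methylene group bridges C6 and C8. The step drawn here, read from left to right, is a hetero-Diels-Alder reaction of a diene with a heterodienophile.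

The saddle point and the minima on both sides were optimised at B3LYP-D3(BJ)/def2-SVP in the gas phase. At the saddle point the reacting atoms C8, C2, C7, C6, O9 and C4 form a ring of six atoms, and the shape is endo. Every other level is a single point on those geometries. What barrier does each level give for this saddle point? What reaction energy does each give for the step? How far from the geometry's own level does each barrier stand?

Unless the sentence names something else, read every energy as electronic energy at B3LYP-D3(BJ)/def2-SVP in the gas phase and every barrier as measured from the separated molecules. The geometry's own level supplies the reference, a barrier of 12.0 kcal/mol at B3LYP-D3(BJ)/def2-SVP in the gas phase, in electronic energy, above the separated molecules. The single point that shares its functional with the geometry's own level shows a barrier of 18.4 kcal/mol at B3LYP/6-31G(d)//B3LYP-D3(BJ)/def2-SVP in the gas phase, in electronic energy, above the separated molecules. A change to another functional and another basis set brings a barrier of 15.1 kcal/mol at M06-2X/6-311+G(d,p)//B3LYP-D3(BJ)/def2-SVP in the gas phase, in electronic energy, above the separated molecules. Another functional again, on the basis set of the geometry's own level, brings a barrier of 9.0 kcal/mol at PBE0-D3(BJ)/def2-SVP//B3LYP-D3(BJ)/def2-SVP in the gas phase, in electronic energy, above the separated molecules.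

Now the two ends of the step. The geometry's own level assigns a reaction energy of -13.6 kcal/mol at B3LYP-D3(BJ)/def2-SVP in the gas phase, in electronic energy, between the separate, relaxed molecules of the two sides. The single points, in the same sequence, start with a reaction energy of -7.7 kcal/mol at B3LYP/6-31G(d)//B3LYP-D3(BJ)/def2-SVP in the gas phase, in electronic energy, between the separate, relaxed molecules of the two sides. The next of them comes to a reaction energy of -15.4 kcal/mol at M06-2X/6-311+G(d,p)//B3LYP-D3(BJ)/def2-SVP in the gas phase, in electronic energy, between the separate, relaxed molecules of the two sides. The last of them comes to a reaction energy of -21.9 kcal/mol at PBE0-D3(BJ)/def2-SVP//B3LYP-D3(BJ)/def2-SVP in the gas phase, in electronic energy, between the separate, relaxed molecules of the two sides.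

That leaves the distance of each single point from the reference barrier, taken in the same sequence. Set against B3LYP-D3(BJ)/def2-SVP, B3LYP/6-31G(d)//B3LYP-D3(BJ)/def2-SVP raises the barrier, counted from the separated molecules, by 6.4 kcal/mol; both barriers are in electronic energy in the gas phase. For the second single point, set against B3LYP-D3(BJ)/def2-SVP, M06-2X/6-311+G(d,p)//B3LYP-D3(BJ)/def2-SVP raises the barrier, counted from the separated molecules, by 3.1 kcal/mol; both barriers are in electronic energy in the gas phase. For the third, set against B3LYP-D3(BJ)/def2-SVP, PBE0-D3(BJ)/def2-SVP//B3LYP-D3(BJ)/def2-SVP lowers the barrier, counted from the separated molecules, by 3.0 kcal/mol; both barriers are in electronic energy in the gas phase.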